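Begin with what is drawn: `[nH]1cc(c2nc(NC(=O)c3ccc(-[c:2]4[n:9][n:7][c:11](C)[n:6][n:4]4)cc3)nc(O)c12)Cc1cc(ccc1)F.[CH2:5]=[CH:3]OC>>[N:9]1=[N:7][C@@:11]2(C)[C@@H:3](OC)[CH2:5][C@:2]1(c1ccc(C(Nc3nc4c(c[nH]c4c(n3)O)Cc3cccc(F)c3)=O)cc1)[N:4]=[N:6]2`. As drawn, the step is a cycloaddition of an alkene to a tetrazine, as far as the bicycle that still holds nitrogen. The substrate carries a six-membered ring of two carbons and four nitrogens. C2 bears the aryl ring with its amide, and C11 bears a methyl group. In the methyl vinyl ether, C3 bears the methoxy group and C5 is the terminal carbon. The drawing demands two new bonds: C2-C5 forms and C11-C3 forms. In the product C5-C3 is a single bond, and N6-N4 and N9-N7 are double bonds.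

What can be said before any number is at hand? Two things have to be known: how the two new contacts compare, and how high the barrier stands. The forecaster was shown the structures, the changing bonds, the method and the questions, but no number. The forecaster reasoned that the methoxy group would place the largest orbital coefficient on C5. It expected the nucleophilic end C5 to attack C2 first. The forecaster thought that C3 would develop partial cationic character. It reasoned that the C11-C3 bond would therefore form later, and that the methyl group on C11 would delay it further. The forecaster concluded that C2-C5 should be the short contact and C11-C3 a considerably longer one. It thought that pyramidalization of the ring carbons would keep both distances from being very long. For the barrier, the forecaster judged the ring highly electrophilic and the ether activated. It assumed that the methyl and aryl groups would reduce that reactivity slightly. It reasoned that dispersion attraction between the partners would lower an electronic barrier in the gas phase.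

Is the step worth anything in energy at all, and what does it cost? The origin of geometries and energies is OrbMol v2, a neural network potential. The potential stands in for ωB97M-V/def2-TZVPD. A small network taught on similar steps at the potential's target DFT level corrected geometries and energies alike. Gas-phase electronic energy is meant, counted from the isolated molecules. Across the drawn step the computation returns a reaction energy of -16.6 kcal/mol between the separated, relaxed molecules of the two sides. For the cost, the same step has an activation barrier of 15.5 kcal/mol. The blind forecast of 10.0 kcal/mol for the barrier lay 5.5 kcal/mol too low. The barrier is that of a single initial conformer.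

What does the saddle point look like, bond by bond? GFN2-xTB provided both the charges and the Wiberg bond orders. The alkene carbons there show a C5-C3 bond order of 1.44 at the saddle. Around C2 the ring has an N4-C2 bond order of 1.18 and a C2-N9 bond order of 1.19. Around C11 the computed structure has a C11-N6 bond order of 1.24 and a C11-N7 bond order of 1.24. The two nitrogen pairs come with an N6-N4 bond order of 1.56 and an N9-N7 bond order of 1.54.

That leaves the two new contacts, and each needs a yardstick. The product supplies one, with C2-C5 of length 1.55 Å at the path's product end. Against it stand C2-C5 measuring 2.01 Å at the saddle point and a C2-C5 bond order of 0.40. For this distance, the guess of 2.08 Å for C2-C5 proved 0.07 Å too long. What of the other new bond? It comes with a C11-C3 length of 1.56 Å at the product end of the path and a C11-C3 bond order of 0.26 at the transition state. C2-C5 in the transition structure, 2.01 Å, is shorter than C11-C3, 2.20 Å. The blind forecast of 2.42 Å for C11-C3 at the transition state was 0.22 Å too long.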